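`O=[S@@:5]1[CH2:6][C:9](c2ncco2)=[CH:2][CH2:4][O:3]1`

Two bonds have to break here, C6-S5 and C4-O3, and both belong to one ring. The drawing shows no bond forming between atoms that stand apart on the left. Let us write the whole change on the board: `O=[S@@:5]1[CH2:6][C:9](c2ncco2)=[CH:2][CH2:4][O:3]1>>O=[S:5]=[O:3].c1coc([C:9](=[CH2:6])[CH:2]=[CH2:4])n1`. As drawn, from left to right, this step is a retro-hetero-Diels-Alder loss of sulfur dioxide from a sultine to a diene.

We read the left side slowly. The ring has six members: S5, C6, C9, C2, C4 and O3. Sulfur is joined to C6 and O3 and carries a second oxygen outside the ring. C9 and C2 share the ring's double bond, and C6 and C4 are methylene carbons. C9 also bears a five-membered ring holding nitrogen and oxygen, and that ring stays attached to C9 on the right side.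

Now the right side, where two molecules stand. Sulfur dioxide holds S5, O3 and the second oxygen from the left side. The other molecule holds the carbon chain C6, C9, C2 and C4. So O3-S5 rises to a double bond, C6-C9 rises to a double bond, C2-C4 rises to a double bond, and C9-C2 drops to a single bond. C6 and C4 are terminal methylene carbons on the right side.

That is what the drawing gives us, and the rest we ask of the calculation. Here are our conventions: the level is B3LYP-D3(BJ)/def2-SVP in the gas phase and the energies are given in electronic energy, unless something else is named; a barrier is counted from the minimum at the reactant end of the path. The transition state computed for this step is the exo one; the endo one lies lower in energy. Bond orders are Wiberg bond orders in the IAO basis and charges are IAO charges.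

The atoms to watch are S5 and C6 on one side of the ring, and C4 and O3 on the other. 2% into the stretch of the path in which the bonds change, the electronic energy at B3LYP-D3(BJ)/def2-SVP in the gas phase stands at 3.5 kcal/mol above the minimum at the reactant end of the path; C6-S5 is 2.01 Å long (bond order 0.74), C4-O3 is 1.47 Å long (0.89).

Where on this stretch does the transition state lie? The transition state lies at 38% of the stretch of the path in which the bonds change.

How high does it stand? The climb comes out as a barrier of 19.6 kcal/mol in electronic energy above the minimum at the reactant end of the path at B3LYP-D3(BJ)/def2-SVP in the gas phase. Beside that number stands a barrier of 24.7 kcal/mol in electronic energy above the minimum at the reactant end of the path at ωB97M-V/def2-TZVP//B3LYP-D3(BJ)/def2-SVP in the gas phase.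

How far have the bond changes come at the transition state? Judged by how far the bond changes have come at the transition state, 55% on average (under 40% early, over 60% late), the transition state is central; the per cent of the stretch says where it lies on the way, which is another measure. Along the path the bonds change in one stage.

How do C6-S5 and C4-O3 stand at the close of the stretch? 100% into the stretch of the path in which the bonds change, the electronic energy at B3LYP-D3(BJ)/def2-SVP in the gas phase stands at 10.4 kcal/mol above the minimum at the reactant end of the path; C6-S5 is 2.79 Å long (bond order 0.09), C4-O3 is 2.79 Å long (0.03). The point at 100% of that stretch is not the path's end: its energy stands 2.0 kcal/mol above the minimum at the product end of the path. The calculation gives a reaction energy of 8.4 kcal/mol in electronic energy between the minima at the two ends of the path at B3LYP-D3(BJ)/def2-SVP in the gas phase.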